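Note to self, one calibration case. The forecaster saw the drawn structures and the list of bonds that change, and it saw no number from the calculation: no energy, no distance, no bond order. The step as drawn is `CC(C)(C)O[C@@:8](Oc1ccccc1)([NH2+:11][C@@H]1COc2nc([N+](=O)[O-])cn2C1)[O-:6].c1cc[nH:4][c:5](=[O:1])c1>>CC(C)(C)O[C@@:8](Oc1ccccc1)([NH:11][C@@H]1COc2nc([N+](=O)[O-])cn2C1)[OH:6].c1cc[n:4][c:5]([OH:1])c1`. The drawing shows a proton relay through 2-pyridone which converts a zwitterionic tetrahedral adduct into the neutral form.

Reading the left side: in the substrate C8 bears four neighbours, namely O6, N11, a tert-butoxy oxygen and a phenoxy oxygen. O6 has a formal negative charge. N11 has a formal positive charge and carries H11, and it also sits on a ring carbon of a fused bicycle with a nitro group. In the pyridone, N4 carries H4 and C5 carries O1 as a carbonyl oxygen. On the right side O6 carries the former H4, N11 has neither H11 nor a formal charge, O1 carries the former H11, and N4 has no hydrogen. So two bonds form, O6-H4 and H11-O1, and two break, N11-H11 and N4-H4.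

Now the forecast. The forecaster reasoned that removing the charge separation should release a great deal of energy. It pictured a cyclic arrangement that should need little heavy-atom motion. The forecaster judged O6 a strong base. The ring with the nitro group should make the ammonium nitrogen N11 more acidic. Both transfers should run downhill, from reactants in a shallow minimum. The forecaster concluded that these points should make for an easy step. For the lengths, the forecaster reasoned that the strong attraction between O6 and H4 should stretch N4-H4 in the reactants. It expected H4 to sit near the middle between N4 and O6 at the saddle. The forecaster argued that a strongly exothermic step should favour an early position. The forecaster judged H4 to lie only slightly nearer N4.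

On to the calculation. Both geometries and energies stem from OrbMol v2 (a neural network potential). Throughout, barriers count from the path's first minimum, as gas-phase electronic energy, unless noted; at the start of the path the molecules lie together as one complex.

What is the barrier? The computation finds a 4.3 kcal/mol barrier. The blind forecast of 2.5 kcal/mol for the barrier ended up 1.8 kcal/mol too low. This step carries a reaction energy of -5.0 kcal/mol, from the first minimum to the last, where the products stay together as one complex. A single starting conformer underlies the barrier.

Next, the geometry, beginning with H11. Its bond to N11 has N11-H11 at 1.06 Å at the path's start and an N11-H11 distance of 1.33 Å in the transition structure. Its bond to O1 has H11-O1 at 1.18 Å at the saddle point and an H11-O1 distance of 0.99 Å in the path's last minimum.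

Now H4 and its new partner. For O6-H4 the optimised structures have O6-H4 of length 1.00 Å at the end of the path and an O6-H4 distance of 1.44 Å in the transition structure. The forecast of 1.28 Å for O6-H4 turned out 0.16 Å too short. Side by side, H11-O1 in the transition structure, 1.18 Å, is shorter than O6-H4, 1.44 Å.

Wiberg bond orders were taken from GFN2-xTB. The two bonds that form have an O6-H4 bond order of 0.21 in the transition structure and an H11-O1 bond order of 0.48. The two that break have an N11-H11 bond order of 0.39 and an N4-H4 bond order of 0.67. The heavy atoms carry a C8-O6 bond order of 1.23, an N11-C8 bond order of 0.81 and an O1-C5 bond order of 1.31.

Back to the pyridone, whose ring nitrogen gives up H4. This bond starts with an N4-H4 length of 1.04 Å at the reactant end of the path. Set beside the other bond that breaks, N4-H4 in the transition structure, 1.11 Å, is shorter than N11-H11, 1.33 Å. The blind guess of 1.22 Å for N4-H4 at the saddle came out 0.11 Å too long. The potential was built to copy ωB97M-V in def2-TZVPD. To match DFT on steps of this kind, the energy of the saddle point was lowered by three tenths of a kcal/mol.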